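Two bonds have to be made in `COC(=O)[CH:5]=[N+:8]=[N-:6].Fc1cc(F)cc(C[C:3]#[CH:2])c1>>COC(=O)[C@@H:5]1[N:8]=[N:6][C:3](Cc2cc(F)cc(F)c2)=[CH:2]1`: C5-C2 and N6-C3. As drawn, from left to right, this step is a 1,3-dipolar cycloaddition of a diazo compound to an alkyne. No bond is broken outright: C5-N8 drops to a single bond, and the triple bond C2-C3 ends as a double bond. In the diazo partner, C5 carries the ester group and one hydrogen, N8 stands between C5 and N6 with a formal positive charge, and N6 is the terminal atom with a formal negative charge. In the alkyne, C2 is the terminal carbon with its hydrogen, and C3 carries the methylene group that leads to the phenyl ring with its two fluorine atoms. The product closes a ring of five atoms through C5, N8, N6, C3 and C2, with double bonds N8-N6 and C2-C3, and its formal charges are gone.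

The saddle point was optimised at B3LYP-D3(BJ)/def2-SVP, as were the minima on both sides. At that saddle point the reacting atoms form a ring of five atoms, with the carbonyl group on C5 s-trans. Every other level is a single point on these geometries. How high is the barrier at each level? What energy separates the two sides? And how far does each level stand from the geometry's own?

For the energies here, what follows is electronic energy at B3LYP-D3(BJ)/def2-SVP in the gas phase, with each barrier counted from the separated molecules, wherever nothing else is named. The geometry's own level puts the step at a barrier of 12.3 kcal/mol in electronic energy above the separated molecules at B3LYP-D3(BJ)/def2-SVP in the gas phase. A single point at the first of the other levels gives a barrier of 21.3 kcal/mol in electronic energy above the separated molecules at B3LYP/def2-SVP//B3LYP-D3(BJ)/def2-SVP in the gas phase. Its companion with another basis set comes to a barrier of 19.8 kcal/mol in electronic energy above the separated molecules at B3LYP/6-31G(d)//B3LYP-D3(BJ)/def2-SVP in the gas phase. The next functional enters with the basis set of the geometry's own level, at a barrier of 12.1 kcal/mol in electronic energy above the separated molecules at PBE0-D3(BJ)/def2-SVP//B3LYP-D3(BJ)/def2-SVP in the gas phase. With a second basis set, that functional stands at a barrier of 15.8 kcal/mol in electronic energy above the separated molecules at PBE0-D3(BJ)/def2-TZVP//B3LYP-D3(BJ)/def2-SVP in the gas phase. The last level, with a third functional, has a barrier of 20.8 kcal/mol in electronic energy above the separated molecules at ωB97X-D/def2-TZVP//B3LYP-D3(BJ)/def2-SVP in the gas phase.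

Now the two ends of the path. The geometry's own level assigns the step a reaction energy that comes to -48.3 kcal/mol in electronic energy between the separate, relaxed molecules of the two sides at B3LYP-D3(BJ)/def2-SVP in the gas phase. The first single point yields a reaction energy that comes to -40.1 kcal/mol in electronic energy between the separate, relaxed molecules of the two sides at B3LYP/def2-SVP//B3LYP-D3(BJ)/def2-SVP in the gas phase. Its companion has a reaction energy that comes to -43.6 kcal/mol in electronic energy between the separate, relaxed molecules of the two sides at B3LYP/6-31G(d)//B3LYP-D3(BJ)/def2-SVP in the gas phase. The second functional comes with a reaction energy that comes to -56.3 kcal/mol in electronic energy between the separate, relaxed molecules of the two sides at PBE0-D3(BJ)/def2-SVP//B3LYP-D3(BJ)/def2-SVP in the gas phase. On its second basis set the calculation gives a reaction energy that comes to -51.0 kcal/mol in electronic energy between the separate, relaxed molecules of the two sides at PBE0-D3(BJ)/def2-TZVP//B3LYP-D3(BJ)/def2-SVP in the gas phase. The third functional closes the series with a reaction energy that comes to -47.1 kcal/mol in electronic energy between the separate, relaxed molecules of the two sides at ωB97X-D/def2-TZVP//B3LYP-D3(BJ)/def2-SVP in the gas phase.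

The barriers can now be set beside the geometry's own level, in the same order of levels. For the first single point, set against B3LYP-D3(BJ)/def2-SVP, B3LYP/def2-SVP//B3LYP-D3(BJ)/def2-SVP raises the barrier, counted from the separated molecules, by 9.0 kcal/mol; both barriers are in electronic energy in the gas phase. For its companion, set against B3LYP-D3(BJ)/def2-SVP, B3LYP/6-31G(d)//B3LYP-D3(BJ)/def2-SVP raises the barrier, counted from the separated molecules, by 7.5 kcal/mol; both barriers are in electronic energy in the gas phase. Turning to the second functional, set against B3LYP-D3(BJ)/def2-SVP, PBE0-D3(BJ)/def2-SVP//B3LYP-D3(BJ)/def2-SVP moves the barrier, counted from the separated molecules, by 0.2 kcal/mol: the two values count as about the same; both barriers are in electronic energy in the gas phase. On its second basis set, set against B3LYP-D3(BJ)/def2-SVP, PBE0-D3(BJ)/def2-TZVP//B3LYP-D3(BJ)/def2-SVP raises the barrier, counted from the separated molecules, by 3.5 kcal/mol; both barriers are in electronic energy in the gas phase. For the third functional, set against B3LYP-D3(BJ)/def2-SVP, ωB97X-D/def2-TZVP//B3LYP-D3(BJ)/def2-SVP raises the barrier, counted from the separated molecules, by 8.5 kcal/mol; both barriers are in electronic energy in the gas phase.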